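What could the forecaster see, and what not? It had two structures and the bonds that change between them, and it had no number from any calculation. The reaction as drawn is `CO[C:9]([O:4][C@@H:8](c1cccc([N+](=O)[O-])c1)[CH:5]=[CH2:3])=[CH2:1]>>CO[C:9](=[O:4])[CH2:1][CH2:3]/[CH:5]=[CH:8]\c1cccc([N+](=O)[O-])c1`. The step drawn here, read from left to right, is a Claisen-type [3,3]-sigmatropic rearrangement of an allyl vinyl or allyl aryl ether, sulfide or amine.

What can be read off the drawing? On the left, C9 carries a methoxy group, is joined to O4 and has a double bond to C1. O4 is joined to C8, and C8 bears a benzene ring with a nitro group as well as the vinyl group C5-C3. On the right, the C1-C3 bond forms and O4-C8 breaks. C9-O4 rises to a double bond, and C1-C9 drops to a single bond. C8-C5 rises to a double bond, and C5-C3 drops to a single bond. The drawing leaves open how high the climb is, how long the two bonds are at the saddle point, and how far each has come there.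

The forecaster reasoned that the methoxy group on C9 would donate electron density into the double bond to C1. That donation should ease the approach of C1 to C3 and should lower the barrier. The forecaster reasoned that the aryl group on C8 would encourage a stretched O4-C8 bond, and that the nitro group would moderate this effect. The forecaster expected the cis alkene of the product to force the aryl group into a pseudoaxial seat at some cost in energy. The forecaster guessed a figure for the barrier and a length for each of the two bonds. It expected C1-C3 to be fairly long at the transition state and O4-C8 to be stretched already. The forecaster judged the making and the breaking to be balanced overall, and it concluded that the transition state would be central.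

Each of these claims needs its own test, and the height of the climb is the obvious place to start. Unless something else is named, an energy here is an electronic energy at ωB97M-V/def2-TZVP on geometries from B3LYP-D3(BJ)/def2-SVP in the gas phase and a barrier is counted from the reactant at its lowest located minimum. The calculation arrives at a 26.3 kcal/mol barrier in electronic energy above the reactant at its lowest located minimum at ωB97M-V/def2-TZVP//B3LYP-D3(BJ)/def2-SVP in the gas phase. The blind forecast of 24.0 kcal/mol for the barrier in electronic energy above the reactant at its lowest located minimum at ωB97M-V/def2-TZVP//B3LYP-D3(BJ)/def2-SVP in the gas phase proved 2.3 kcal/mol too low. The other end of the step comes with a -37.2 kcal/mol reaction energy in electronic energy between the reactant and the product, each at its lowest located minimum at ωB97M-V/def2-TZVP//B3LYP-D3(BJ)/def2-SVP in the gas phase.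

How far apart are C1 and C3 at the saddle point? The finished bond has a C1-C3 distance of 1.55 Å at the product end of the path, and the optimised saddle point has a C1-C3 distance of 2.60 Å at the transition state. The forecast of 2.30 Å for C1-C3 proved 0.30 Å too short.

What of the bond that breaks? The starting structure supplies an O4-C8 distance of 1.46 Å at the reactant end of the path, and the saddle point has an O4-C8 distance of 1.86 Å at the transition state. The forecast of 2.05 Å for O4-C8 proved 0.19 Å too long.

Distances say where the atoms stand. What do the electrons say? Charges are IAO charges and bond orders are Wiberg bond orders in the IAO basis, at B3LYP-D3(BJ)/def2-SVP. The two bonds in question come out with a bond order of 0.19 for C1-C3 at the transition state and a bond order of 0.48 for O4-C8. The rest of the ring has a bond order of 1.28 for C9-O4 and a bond order of 1.53 for C1-C9, along with a bond order of 1.23 for C8-C5 and a bond order of 1.70 for C5-C3.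

Has charge shifted on the oxygen of the breaking bond? O4 starts with a charge of -0.37 e on O4 at the reactant end of the path and stands at a charge of -0.45 e on O4 at the transition state.

How does the change run along the path? Along the path the bonds change in one stage, and along the path O4-C8 changes before C1-C3. The calculation also assigns a synchronicity of 0.58 at the transition state.

How far has each bond come? C1-C3 has covered 19% of the way to its product bond order at the transition state, and O4-C8 has covered 46% of the way to its product bond order. Against the forecaster's guess that the two would be balanced, the breaking is ahead of the making. On average the two forming and breaking bonds stand at 33% of their change in bond order. The blind forecast that the transition state would be central does not hold: this is an early transition state.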